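`CC(=O)OC[C:3](COC(C)=O)=[C:6]=O.FC(F)(F)[C:4]#[CH:5]`

Bonds to make are C3-C5 and C6-C4, and the bonds to lose bond order are C3-C6 and C4-C5, all in this reaction: `CC(=O)OC[C:3](COC(C)=O)=[C:6]=O.FC(F)(F)[C:4]#[CH:5]>>CC(=O)OC[C:3]1(COC(C)=O)[C:6](=O)[C:4](C(F)(F)F)=[CH:5]1`. As drawn, from left to right, this step is a [2+2] cycloaddition of a ketene with an alkyne to a cyclobutenone.

Left side, the ketene: C3 is doubly bonded to C6, and C6 is doubly bonded to the ketene oxygen. C3 carries two identical arms, each a methylene group bound to the oxygen of an acetate ester. C6 has no substituent beyond C3 and that oxygen.

Left side, the alkyne: a three-carbon molecule with a terminal triple bond. C5 is the terminal carbon and carries one hydrogen. C4 is the internal carbon, triple-bonded to C5, and it carries a trifluoromethyl group.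

Right side, the cyclobutenone: C3-C5 is a new bond and C6-C4 is a new bond, and they close a four-membered ring of the carbons C3, C6, C4 and C5. C3-C6 drops to a single bond. C4-C5 goes from triple to double, and that is the one carbon-carbon double bond of the ring.

C3 now has four carbon neighbours: C5, C6 and the two arm methylenes. C6 is a ketone carbon between C3 and C4. The trifluoromethyl-bearing carbon C4 is bonded to that carbonyl carbon, and the hydrogen-bearing carbon C5 is bonded to C3, the carbon with the two ester arms.

Both levels are run on one set of geometries, from B3LYP-D3(BJ)/def2-SVP; by reaction energy is meant the difference between the separate, relaxed molecules of the two sides; the comparison is of electronic energies in the gas phase. This step's reaction energy reads -49.1 kcal/mol at B3LYP-D3(BJ)/def2-SVP and -40.2 kcal/mol at B3LYP-D3(BJ)/def2-TZVP; the shift is +8.9 kcal/mol. Over 108 counted steps of this class, the median shift is +7.3 kcal/mol and eight of ten fall between +6.0 kcal/mol and +9.0 kcal/mol; this step is among those counted and lies inside that span. On a further step of the class, add 7.3 kcal/mol to its reaction energy at B3LYP-D3(BJ)/def2-SVP to estimate the one at B3LYP-D3(BJ)/def2-TZVP, usually to within 1.7 kcal/mol (how far that span reaches from its median); that margin is on the change of level alone. Applied to this step, the rule turns -49.1 kcal/mol into -41.8 kcal/mol (plus 7.3 kcal/mol); the value computed at B3LYP-D3(BJ)/def2-TZVP is -40.2 kcal/mol; the two values lie 1.6 kcal/mol apart, inside the margin; taken over unchanged, the value at B3LYP-D3(BJ)/def2-SVP would lie 8.9 kcal/mol from the one at B3LYP-D3(BJ)/def2-TZVP.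

How often such an estimate holds was counted on some computed cases of the class; for further cases it may hold less often.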